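`C[C:8](C)([CH2:7]C1CCC1)[N+:9](=[O:4])[O-:11]`

Right, one molecule, two ways out. Here is what is drawn: `C[C:8](CC1CCC1)([CH3:10])[N+:9](=[O:4])[O-:11]`. C8 carries the nitro group through N9. N9 has a formal positive charge, and O11 has a formal negative charge. O4 is the other oxygen on N9. C8 also carries two methyl groups, and C10 is one of them. The fourth neighbour of C8 is a methylene carbon, C7. C7 bears a ring. That ring counts four carbon atoms. C8 itself has no hydrogen, so any new double bond to C8 needs a hydrogen from a neighbouring carbon.

Two kinds of neighbour mean two paths. The methyl hydrogen path is `C[C:8](CC1CCC1)([CH3:10])[N+:9](=[O:4])[O-:11]>>C[C:8](CC1CCC1)=[CH2:10].[N:9](=[O:4])[OH:11]`. H10-O11 forms, H10-C10 breaks and C8-N9 breaks, all in the same step. C10-C8 rises to a double bond. The methylene hydrogen path is `C[C:8](C)([CH2:7]C1CCC1)[N+:9](=[O:4])[O-:11]>>C[C:8](C)=[CH:7]C1CCC1.[N:9](=[O:4])[OH:11]`. Here H7-O11 forms, H7-C7 breaks and C8-N9 breaks, again in the same step. C7-C8 rises to a double bond. Each path gives `O=NO`. The alkenes differ: `C=C(C)CC1CCC1` on the methyl side and `CC(C)=CC1CCC1` on the methylene side.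

So what is open? Where on its path does each saddle point stand? How high is each barrier from the shared reactant? What do the atoms around the moving hydrogen carry at each saddle point?

I fix my terms before I read anything off the transition states: the bond orders are of Wiberg's kind, in the IAO basis and the charges are IAO charges, at B3LYP-D3(BJ)/def2-SVP. Where does each saddle point stand? The transition state is late in both paths.

Now the heights, and I need their convention. Unless the sentence names something else, read every energy as electronic energy at ωB97M-V/def2-TZVP on geometries from B3LYP-D3(BJ)/def2-SVP in the gas phase and every barrier as measured from the reactant at its lowest located minimum. I set the two barriers side by side. The barrier in electronic energy above the reactant at its lowest located minimum at ωB97M-V/def2-TZVP//B3LYP-D3(BJ)/def2-SVP in the gas phase on the methyl hydrogen path, 45.6 kcal/mol, and that on the methylene hydrogen path, 46.0 kcal/mol, are about the same. As a gap, the barrier in electronic energy above the reactant at its lowest located minimum at ωB97M-V/def2-TZVP//B3LYP-D3(BJ)/def2-SVP in the gas phase of the methylene hydrogen path and that of the methyl hydrogen path lie 0.4 kcal/mol apart, which counts as about the same. For the verdict, the methyl hydrogen path and the methylene hydrogen path lie too close to name a winner.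

What sets the two transition states apart? I begin with the bonds and the heavy atoms of the nitro end. The two paths are about the same in the mean share of their change in bond order that the three forming and breaking bonds have made, the charge on C8, the charge on N9, the charge on O11 and the synchronicity, all at the transition state.

That leaves the moving hydrogen and the carbon giving it up. Those carbons are different as drawn. C10 has C8 as its sole carbon neighbour. C7 has two carbon neighbours, C8 and a ring carbon. On the methyl hydrogen path I read 0.28 e on H10 at the transition state of the methyl hydrogen path and -0.45 e on C10. On the methylene hydrogen path I read 0.28 e on H7 at the transition state of the methylene hydrogen path and -0.29 e on C7.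

And the energy from the reactant to the two product sides? The reaction energy in electronic energy between the separate, relaxed molecules of the two sides at ωB97M-V/def2-TZVP//B3LYP-D3(BJ)/def2-SVP in the gas phase on the methyl hydrogen path, 23.5 kcal/mol, and that on the methylene hydrogen path, 22.5 kcal/mol, are about the same.

One more pair of barriers remains. The barrier in electronic energy above the reactant at its lowest located minimum at B3LYP-D3(BJ)/def2-SVP in the gas phase on the methyl hydrogen path, 43.3 kcal/mol, and that on the methylene hydrogen path, 43.2 kcal/mol, are about the same.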